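`O=[C:8]1[CH2:3][C:2](Cl)=[C:9](Cl)[CH2:5][O:6]1`

Notes to self on this one, starting from the drawing. The ring has six atoms: C8, C3, C2, C9, C5 and O6. C8 is a carbonyl carbon with O6 on it, so the ring holds a cyclic ester group. C3 is a methylene carbon between C8 and C2; C5 is a methylene carbon between C9 and O6. C2 and C9 each carry a chlorine and share the one carbon-carbon double bond of the ring.

The step as drawn: `O=[C:8]1[CH2:3][C:2](Cl)=[C:9](Cl)[CH2:5][O:6]1>>O=[C:8]=[O:6].Cl[C:2](=[CH2:3])[C:9](Cl)=[CH2:5]`.

Now walk round the ring. C3-C8 breaks, which takes C8 off the carbon chain. C5-O6 breaks, which frees O6 from C5. The two bonds that break are of two kinds as drawn: C3-C8 joins carbon to carbon, C5-O6 joins carbon to oxygen. C8 keeps its carbonyl oxygen and keeps O6, and O6-C8 rises to a double bond, so one product is carbon dioxide, `O=C=O`. What remains is the open chain C3, C2, C9, C5. C3-C2 rises to a double bond, C9-C5 rises to a double bond, and C2-C9 drops to a single bond. The two chlorines stay on C2 and C9, and C3 and C5 become the methylene ends of the diene `[CH2:3]=[C:2](Cl)[C:9](=[CH2:5])Cl`. No two atoms that were apart in the ring end up bonded. Read from right to left, the same step has C3 bonding to the carbon of carbon dioxide and C5 to one of its oxygens, which closes the ring of six again.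

No structure was relaxed in a solvent: each number there rests on single points at the gas-phase geometries and is set against the gas phase; energies are electronic, at B3LYP-D3(BJ)/def2-SVP, the barrier counted from the minimum at the reactant end of the path; 0.5 kcal/mol or less counts as about the same. For the loss of carbon dioxide from the ring, the calculation finds a barrier of 42.2 kcal/mol in the gas phase. In the conductor-like model acetonitrile lowers the barrier by 2.4 kcal/mol and toluene lowers it by 1.2 kcal/mol. In SMD acetonitrile lowers the barrier by 1.8 kcal/mol and toluene lowers it by 0.5 kcal/mol: the second counts as about the same as in the gas phase. Between the conductor-like model and SMD the barrier differs most for toluene: by 0.7 kcal/mol, SMD's being the higher. The charges are IAO charges. The labelled atoms are all the ring atoms as drawn, C8, C3, C2, C9, C5 and O6, and the carbonyl oxygen and the chlorines are outside them; at these atoms C3-C8 and C5-O6 break, C3-C2, C9-C5 and O6-C8 rise to double bonds, and C2-C9 drops to a single bond. The labelled atoms bear 0.23 e more charge, whatever its sign, at the transition state than at the reactant end of the path. Take 100 steps computed alike whose labelled atoms bear over 0.10 e more charge, signs aside, at the transition state: acetonitrile in the conductor-like model lowers the barrier in 71 of them, leaves it about the same in 20 and raises it in 9; this step is among the 71 with the lower barrier; in SMD acetonitrile lowers this step's barrier.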